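`[BH3-:8][NH3+:1].C1COC([C:3](C2CC2)=[O:6])O1>>[BH2:8][NH2:1].C1COC([C@@H:3](C2CC2)[OH:6])O1`

`[BH3-:8][NH3+:1].c1ccc([C:3](C2CC2)=[O:6])nc1>>[BH2:8][NH2:1].c1ccc([C@H:3](C2CC2)[OH:6])nc1`

One class holds both reactions shown: taken from left to right as drawn, either one is a transfer of two hydrogens from an amine borane to a carbonyl group.

One group is changed: C3 carries a 1,3-dioxolan-2-yl ring in the 1,3-dioxolan-2-yl member and a 2-pyridyl ring in the 2-pyridyl member. The left-hand side of each reaction holds two molecules. One is the amine borane, with B8 bonded to N1, H8 on B8 and H1 on N1. The other is a ketone: C3 is double-bonded to O6 and also bears a cyclopropyl ring and the changed group. The right-hand side of each reaction also holds two molecules: a boron-nitrogen compound, in which B8 and N1 each carry two hydrogens, and an alcohol with the former H8 on C3 and the former H1 on O6. The right-hand side has two bonds that the left-hand side has not, H8-C3 and H1-O6. Two bonds are gone, B8-H8 and H1-N1. C3-O6 drops to a single bond. The changed group sits on C3 on both sides: on an atom whose bonds change. The 1,3-dioxolan-2-yl ring is joined to C3 through its carbon between the two ring oxygens, and the 2-pyridyl ring through its carbon next to the ring nitrogen.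

One definition serves both members: right-hand side less left-hand side, taken between the separate, relaxed molecules of the two sides; a difference of 1.0 kcal/mol or less is too close to call; above that, the lower reaction energy is the more negative or less positive one; only the medium changes; the reaction energies stay electronic and at B3LYP-D3(BJ)/def2-SVP; in the solvent model no structure is relaxed again: reactants and products stand as optimised in the gas phase.

The reaction energies in the gas phase are -21.4 kcal/mol (the 1,3-dioxolan-2-yl member) and -14.9 kcal/mol (the 2-pyridyl member): a difference of 6.5 kcal/mol, and the 1,3-dioxolan-2-yl member lies lower.

Taken in a conductor-like polarizable continuum model of acetonitrile, the reaction energy is -9.2 kcal/mol in the 1,3-dioxolan-2-yl member's case and -4.5 kcal/mol in the 2-pyridyl member's; the difference comes to 4.7 kcal/mol, and the lower value belongs to the 1,3-dioxolan-2-yl member.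

Run the 2-pyridyl member's reaction forwards and the 1,3-dioxolan-2-yl member's backwards, on paper: the energy of that exchange is the 2-pyridyl member's reaction energy less the 1,3-dioxolan-2-yl member's.

The shifts from the gas phase to the conductor-like model of acetonitrile are +12.2 kcal/mol (the 1,3-dioxolan-2-yl member) and +10.4 kcal/mol (the 2-pyridyl member): the difference goes from +6.5 kcal/mol to +4.7 kcal/mol, a change of 1.8 kcal/mol.

For this class the count runs over 271 pairs, which draw on 249 reactions: signs aside, the median is 10.4 kcal/mol for a reaction energy's shift and 0.6 kcal/mol for a difference's change, and 1.3 kcal/mol bounds the change in eight pairs out of ten; 198 pairs can be ranked in the gas phase, and in the conductor-like model of acetonitrile the ranking is unchanged in 183, reversed in 1 and lost, as too close, in 14; this pair was itself counted.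

If a further pair from the class is to be judged, the difference in the conductor-like model of acetonitrile can be put equal to the one in the gas phase, a rule that is off by 1.3 kcal/mol or less eight times out of ten; the ranking is kept in 183 of 198 ranked pairs; one reaction energy alone shifts by 10.4 kcal/mol in the median, at least double the 0.6 kcal/mol of a difference; the counts compare one setting with the other and give no verdict on the continuum model.

Held against that rule, this pair's difference changes by 1.8 kcal/mol, outside the rule's 1.3 kcal/mol; the ranking is the same both times: the 1,3-dioxolan-2-yl member lies lower in the gas phase and in the conductor-like model of acetonitrile.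

How often such an estimate holds was counted on some computed cases of the class; for further cases it may hold less often.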